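`C/[N:9]=[C:2](\c1ccoc1)[N:6]=[N+:5]=[N-:4]`

Start with what hangs on the reacting atoms, as drawn. N9 carries a methyl group and has its double bond to C2. C2 has three neighbours: N9, the azide nitrogen N6, and a furan ring, attached through a ring carbon that sits one atom away from the ring oxygen. The azide is the chain N6, N5, N4. N6 is the inner nitrogen, joined to C2. N5 is the central nitrogen, with the formal positive charge. N4 is the terminal nitrogen, with the formal negative charge, and it carries no substituent. The furan is a five-membered ring of four carbons and one oxygen, and none of its atoms is labelled as reacting.

The step, with labels on the reacting atoms: `C/[N:9]=[C:2](\c1ccoc1)[N:6]=[N+:5]=[N-:4]>>C[n:9]1[c:2](-c2ccoc2)[n:6][n:5][n:4]1`.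

As drawn, from left to right, this step is an azide-tetrazole ring closure.

Now the account of the bonds. In the reactant, the atoms N9, C2, N6, N5 and N4 form an open chain, with N9 at one end and N4 at the other. Three atoms, C2, N6 and N5, stand between those two ends. The new bond N9-N4 forms, so a ring closes. That is the only new connection in the step, and as drawn nothing breaks. Reactant and product hold the same atoms: nothing leaves and nothing comes in.

The product is a five-membered ring of four nitrogens and one carbon, and the formal charges of the azide are gone from the drawing. Inside that ring, C2-N6 gains double-bond character, and N9-C2 and N6-N5 each drop to a single bond. N5-N4, double in the azide as drawn, ends up as a bond of the new ring.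

The substituents stay where they were. The methyl group is still on N9, now a ring nitrogen, and the furan ring is still on C2, now the one ring carbon. No bond to either group changes in this step.

Energies are electronic, at B3LYP-D3(BJ)/def2-SVP in the gas phase, counted from the minimum at the reactant end of the path; how far a bond has come means the share made of its change in Wiberg bond order between the path's two ends.

13.1 kcal/mol up to the saddle point, -17.2 kcal/mol from end to end of the path.

The saddle point in numbers: N9-N4 2.19 Å (bond order 0.32).

23%: so far the forming bond has come at the saddle point; over 382 steps of the class, computed alike, the median is 36%, and the middle eight tenths run from 23% to 39%: this step lies at the lower edge of that span, within a point of its end.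

Up to a reaction energy of +0.9 kcal/mol, their median, these steps make up the half with the lower reaction energies, with saddle points at a median of 25%; the other half at 38%: in this class the bonds have come less far at the saddle points of the steps with the lower reaction energies; this step is of the half with the lower reaction energies.

The 87 classes computed alike, cut in three by their median reaction energies: in the most downhill third (-107.9 kcal/mol to -31.5 kcal/mol) the classes' saddle points lie at a median of 27%, in the middle third at 39%, in the third at the uphill end (-9.5 kcal/mol to +39.7 kcal/mol) at 51%; this step's class, at +0.9 kcal/mol, is of the last third; for related steps textbooks know this direction, the more downhill the earlier the saddle point, as the Hammond postulate.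

In this step's class the bonds have come within 13 points of the class's median in eight of ten or more of the steps: so much to allow for on a next step of the class; less far the lower that next step's reaction energy. At the more reliable ωB97M-V/def2-TZVP the median reaction energy for this step's class would be about -5 kcal/mol in place of +0.9 kcal/mol, so over half of the steps counted for it are downhill, not uphill.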